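I start with the drawing: `CC[CH:2]=[N+:5]=[N-:8].C/[CH:1]=[CH:3]\C=O>>CC[C@H:2]1[N:5]=[N:8][C@@H:1](C)[C@H:3]1C=O`. C2 carries an ethyl group and one hydrogen. It is bonded to N5, and N5 is bonded to the end nitrogen N8. N5 bears a formal plus charge and N8 a formal minus charge. That is one partner. In the other partner, C1 carries a methyl group and C3 carries an aldehyde group. C1 and C3 share the double bond, and each of them has one hydrogen. Neither partner holds a ring as drawn.

Now the right-hand side. I count a ring of five atoms: C2, N5, N8, C1, C3. The formal charges are gone. Two bonds form: C2-C3 and N8-C1. So the carbon end of the diazo unit goes to the carbon with the aldehyde group, and the nitrogen end goes to the carbon with the methyl group. C2-N5 drops to a single bond. C3-C1 drops to a single bond. N5-N8 is drawn as a double bond on both sides. The ethyl, methyl and aldehyde groups stay on C2, C1 and C3, and each of these three carbons is a stereocentre in the product as drawn. I commit to that reading and move on.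

The step drawn here, read from left to right, is a 1,3-dipolar cycloaddition of a diazo compound to an alkene.

I need my terms, and I fix them once. The setting, unless another is named: electronic energy, B3LYP-D3(BJ)/def2-SVP, the gas phase, with a barrier measured from the complex of the two partners. By bond order is meant the Wiberg bond order in the IAO basis.

I take the open points one at a time. How high is the transition state? The calculation gives a barrier of 14.0 kcal/mol at B3LYP-D3(BJ)/def2-SVP in the gas phase, in electronic energy, above the complex of the two partners. Beside it stands a barrier of 15.6 kcal/mol at ωB97M-V/def2-TZVP//B3LYP-D3(BJ)/def2-SVP in the gas phase, in electronic energy, above the complex of the two partners.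

Where on the path does the transition state lie? 45% of the stretch of the path in which the bonds change lies before the transition state. Is that early or late? Early or late is judged here by the bond orders: on average the two forming bonds have come 35% of their way at the transition state (early under 40%, late over 60%), which makes it early; the place on the way, in per cent of the stretch, is a second measure.

I note that and go on along the path. My eyes stay on C2-C3 and N8-C1, the two bonds that are new in the drawn ring. Once 51% of the stretch of the path in which the bonds change lies behind, the electronic energy at B3LYP-D3(BJ)/def2-SVP in the gas phase has come to 13.5 kcal/mol above the complex of the two partners; C2-C3 measures 2.24 Å (bond order 0.38), N8-C1 measures 2.06 Å (0.45).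

I stay with C2-C3 and N8-C1 and go to the next point I want. Once 98% of that stretch lies behind, the energy has come to -16.4 kcal/mol; C2-C3 measures 1.69 Å (bond order 0.88), N8-C1 measures 1.56 Å (0.92).

From the point at 98% of that stretch the energy has 7.4 kcal/mol yet to fall to the minimum at the product end of the path. The whole step carries a reaction energy of -23.8 kcal/mol at B3LYP-D3(BJ)/def2-SVP in the gas phase, in electronic energy, between the minima at the two ends of the path. B3LYP-D3(BJ)/def2-SVP puts this step's reaction energy too high: on the same geometries ωB97M-V/def2-TZVP gives -32.6 kcal/mol.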